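`O=[C:9]1[CH:2]=[C:6](c2ccncc2)[C@@H:4]1F>>O=[C:9]=[CH:2]/[C:6](c1ccncc1)=[CH:4]\F`

`COC[C:6]1=[CH:2][C:9](=O)[C@H:4]1F>>COC/[C:6]([CH:2]=[C:9]=O)=[CH:4]/F`

The two reactions shown share their class: either one, taken from left to right as drawn, is an electrocyclic ring opening of a cyclobutenone to a vinylketene.

Same in both: four labelled carbons and every drawn bond change among them. Each left-hand side is a cyclobutenone, with a four-membered ring. Going round that ring: C9 is the carbonyl carbon, C2 is joined to C6 by the ring double bond, and C4 carries fluorine and hydrogen and closes back onto C9. Each right-hand side is a vinylketene, and the four-membered ring is gone. Its chain runs from the oxygen through C9, C2 and C6 to C4.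

Bond changes, told once for both members: C9-C4 breaks. C9-C2 rises to a double bond, so C9 ends up doubly bonded to both oxygen and C2. C6-C4 rises to a double bond, which puts the fluorine on a vinylic carbon. C2-C6 drops to a single bond.

The changed group is the one on C6: a 4-pyridyl ring in the 4-pyridyl member, and a methoxymethyl group, attached through its methylene carbon, in the methoxymethyl member. On both sides of each reaction the group stands directly on C6, an atom whose bonds change. C6 is bonded to C2 and C4 on both sides.

Lower means further towards the negative; at 1.0 kcal/mol or less apart, two reaction energies are too close to call; the structures of reactants and products were optimised once, at B3LYP-D3(BJ)/def2-SVP, and their harmonic frequencies come from that level too; only the kind of energy changes; level and medium stay B3LYP-D3(BJ)/def2-SVP and the gas phase; either member's reaction energy is a difference between the reactant and the product, each at its lowest located minimum: right-hand side less left-hand side; the conditions behind a free energy are an ideal gas at 1 atm for each molecule, and 298.15 K.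

In electronic energy, -3.7 kcal/mol is computed as the reaction energy of the 4-pyridyl member, -7.7 kcal/mol as that of the methoxymethyl member, so that the methoxymethyl member lies 4.0 kcal/mol lower.

In free energy the 4-pyridyl member shows a reaction energy of -5.2 kcal/mol, the methoxymethyl member one of -9.3 kcal/mol; the two differ by 4.1 kcal/mol, with the methoxymethyl member the lower.

Subtracting the 4-pyridyl member's reaction energy from the methoxymethyl member's gives the energy of a formal exchange: the methoxymethyl member's reaction forwards, the 4-pyridyl member's backwards.

The step from electronic energy to free energy changes the reaction energy of the 4-pyridyl member by -1.5 kcal/mol and that of the methoxymethyl member by -1.6 kcal/mol; the difference reads -4.0 kcal/mol in electronic energy and -4.1 kcal/mol in free energy and so changes by 0.1 kcal/mol.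

The count for this class covers 275 pairs built from 256 reactions: the median shift of a reaction energy is 2.0 kcal/mol in size, the median change of a difference 0.5 kcal/mol; eight in ten differences change by 1.0 kcal/mol or less; ranking is possible in electronic energy for 198 pairs: in free energy the ranking comes out the same in 188, opposite in none, too close to call in 10; that count includes this pair.

For one more pair from the class, take the difference in free energy to be its value in electronic energy: within 1.0 kcal/mol of that value eight times out of ten; of the 198 ranked pairs the ranking survives in 188; one reaction energy alone shifts by 2.0 kcal/mol in the median, at least double the 0.5 kcal/mol of a difference; whether the harmonic treatment is right in itself, these counts do not say.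

This pair: a change of 0.1 kcal/mol in the difference, within the 1.0 kcal/mol that covers eight pairs in ten; the ranking is the same both times: the methoxymethyl member lies lower in electronic energy and in free energy.

How often such an estimate holds was counted on some computed cases of the class; for further cases it may hold less often.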